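How high is the barrier of the step `C[C:1](C)=[N+:7]=[N-:5].Clc1cccc(C[C:9]#[CH:6])c1>>C[C:1]1(C)[N:7]=[N:5][C:9](Cc2cccc(Cl)c2)=[CH:6]1`, and what does that number depend on?

C1 of the diazo compound carries two methyl groups and is doubly bonded to N7, which is bonded in turn to the terminal nitrogen N5. In the alkyne, C6 is the terminal carbon and bears one hydrogen. C9 carries a methylene group, and this links it to a phenyl ring with chlorine in the meta position. Two bonds form, C1-C6 and N5-C9. C1-N7 drops to a single bond, and the triple bond C6-C9 becomes a double bond. The product as drawn holds a five-membered ring.

The step drawn here, read from left to right, is a 1,3-dipolar cycloaddition of a diazo compound to an alkyne.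

The forecaster reasoned that the two methyl groups would make the diazo compound a better donor, which should lower the barrier. The forecaster reasoned that the alkyne would offer no accepting group to pull electron density. The forecaster expected a cost from the two methyl groups on C1 as the bonds form. The forecaster guessed the barrier from that balance. The forecaster reasoned that turning pi bonds into two sigma bonds would release energy, and it thought the saturated C1 would limit that release.

Turning to the calculation, here the level is ωB97M-V/def2-TZVP//B3LYP-D3(BJ)/def2-SVP in the gas phase, energies are told in electronic energy and a barrier is measured from the separated molecules, save where something else is named. The calculation finds a barrier of 11.5 kcal/mol above the separated molecules, in electronic energy at ωB97M-V/def2-TZVP//B3LYP-D3(BJ)/def2-SVP in the gas phase. As for its height, the blind forecast of 15.0 kcal/mol for the barrier in electronic energy above the separated molecules at ωB97M-V/def2-TZVP//B3LYP-D3(BJ)/def2-SVP in the gas phase proved 3.5 kcal/mol too high.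

A second zero is the complex that the two partners form. The same saddle point then carries a barrier of 18.9 kcal/mol above the complex of the two partners, in electronic energy at ωB97M-V/def2-TZVP//B3LYP-D3(BJ)/def2-SVP in the gas phase. Counted from the complex of the two partners the barrier in electronic energy at B3LYP-D3(BJ)/def2-SVP in the gas phase is 9.8 kcal/mol higher than counted from the separated molecules. The depth of the complex is no sharp number here: in a double-zeta basis close partners borrow each other's basis functions, and that lowers both the complex and the transition state by a few kcal/mol against the separated molecules.

The next question is the method, with the geometries held fixed. The barrier in electronic energy above the separated molecules in the gas phase, always with the saddle point and the minima on both sides as optimised at B3LYP-D3(BJ)/def2-SVP, comes to 8.4 kcal/mol at B3LYP-D3(BJ)/def2-SVP, 15.4 kcal/mol at B3LYP/6-31G(d), 10.8 kcal/mol at B3LYP-D3(BJ)/def2-TZVP, 13.5 kcal/mol at M06-2X/def2-TZVP and 11.5 kcal/mol at ωB97M-V/def2-TZVP. Measured against the level of the geometry, in electronic energy in the gas phase, the change from B3LYP-D3(BJ)/def2-SVP to B3LYP/6-31G(d)//B3LYP-D3(BJ)/def2-SVP raises the barrier, counted from the separated molecules, by 7.0 kcal/mol. In the same way, in electronic energy in the gas phase, the change from B3LYP-D3(BJ)/def2-SVP to B3LYP-D3(BJ)/def2-TZVP//B3LYP-D3(BJ)/def2-SVP raises the barrier, counted from the separated molecules, by 2.4 kcal/mol. Likewise, in electronic energy in the gas phase, the change from B3LYP-D3(BJ)/def2-SVP to M06-2X/def2-TZVP//B3LYP-D3(BJ)/def2-SVP raises the barrier, counted from the separated molecules, by 5.1 kcal/mol.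

What remains is where the step leads. The path has a reaction energy of -53.4 kcal/mol between the minima at the two ends of the path, in electronic energy at ωB97M-V/def2-TZVP//B3LYP-D3(BJ)/def2-SVP in the gas phase. It also has a reaction energy of -47.1 kcal/mol between the minima at the two ends of the path, in electronic energy at B3LYP-D3(BJ)/def2-SVP in the gas phase. The two sides show a reaction energy of -61.7 kcal/mol between the separate, relaxed molecules of the two sides, in electronic energy at ωB97M-V/def2-TZVP//B3LYP-D3(BJ)/def2-SVP in the gas phase. The blind forecast of -40.0 kcal/mol for the reaction energy in electronic energy between the separate, relaxed molecules of the two sides at ωB97M-V/def2-TZVP//B3LYP-D3(BJ)/def2-SVP in the gas phase proved 21.7 kcal/mol too high.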